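`CC(=O)[CH:6]=[N+:7]=[N-:1].C[C:9](C)=[N:8]C1CC1`

Let's begin with what stays the same in both reactions. The partner is always `C[C:9](C)=[N:8]C1CC1`, where C9 carries two methyl groups and N8 carries the cyclopropyl group. The other molecule always brings a diazo chain of three atoms, C6, N7 and N1. Here is the acetyl case as drawn: `CC(=O)[CH:6]=[N+:7]=[N-:1].C[C:9](C)=[N:8]C1CC1>>CC(=O)[C@H:6]1[N:7]=[N:1][N:8](C2CC2)[C:9]1(C)C`. And here is the hydrogen case: `[CH2:6]=[N+:7]=[N-:1].C[C:9](C)=[N:8]C1CC1>>C[C:9]1(C)[CH2:6][N:7]=[N:1][N:8]1C1CC1`. What do you read off these drawings? Two bonds form, C6-C9 and N1-N8, and they close a ring of five atoms: C6, N7, N1, N8 and C9. C6-N7 drops to a single bond, and C9-N8 drops to a single bond as well.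

What differs? Only the group on C6. In `CC(=O)[CH:6]=[N+:7]=[N-:1]` an acetyl group sits on C6, where `[CH2:6]=[N+:7]=[N-:1]` has a hydrogen. Look at where that puts the change: directly on an atom that gains a bond. N1, the atom at the other end of the chain, gains its bond to N8, with N7 lying between N1 and C6. Two questions are now open. What does the acetyl group do to the barrier? And what does it do to each of the two new bonds?

Take the barrier to begin with. Unless the sentence names something else, read every energy as electronic energy at ωB97M-V/def2-TZVP on geometries from B3LYP-D3(BJ)/def2-SVP in the gas phase and every barrier as measured from the separated molecules. In the calculation, going from the hydrogen member to the acetyl member raises the barrier in electronic energy above the separated molecules at ωB97M-V/def2-TZVP//B3LYP-D3(BJ)/def2-SVP in the gas phase by 2.6 kcal/mol, from 22.6 kcal/mol to 25.2 kcal/mol.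

Now stand at each transition state. In both members the reacting atoms form a ring of five atoms. In the acetyl member the carbonyl group on C6 is s-trans, with its oxygen on the side of its bond to C6 away from the double bond C6-N7. The group stands on C6. The bond to ask about to begin with is C6-C9. What do the optimised structures have? You find 2.08 Å for C6-C9 and 2.23 Å for N1-N8 at the transition state of the hydrogen member, and then 2.10 Å for C6-C9 and 2.04 Å for N1-N8 at the transition state of the acetyl member. For the comparison that comes next, bond orders are Wiberg bond orders in the IAO basis, at B3LYP-D3(BJ)/def2-SVP. Set side by side, the two members are about the same in the C6-C9 distance and the share of its change in bond order that C6-C9 has made, all at the transition state.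

Now turn to the other new bond, at the other end of the chain. What do you find at N1-N8? N1-N8 at the transition state of the hydrogen member, 2.23 Å, is longer than that bond at the transition state of the acetyl member, 2.04 Å. In terms of bond order, the share of its change in bond order that N1-N8 has made at the transition state of the acetyl member, 35%, is larger than that at the transition state of the hydrogen member, 26%. And which new bond has come further in the hydrogen member? C6-C9 is further along than N1-N8 at the transition state of the hydrogen member.

Now go on to the closed ring. Where does each step end? The reaction energy in electronic energy between the separate, relaxed molecules of the two sides at ωB97M-V/def2-TZVP//B3LYP-D3(BJ)/def2-SVP in the gas phase for the hydrogen member, -27.3 kcal/mol, is lower than that for the acetyl member, -21.5 kcal/mol.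

Does the barrier go along with the N1-N8 distance at the transition state?

In this pair the lower barrier in electronic energy above the separated molecules at ωB97M-V/def2-TZVP//B3LYP-D3(BJ)/def2-SVP in the gas phase goes with the longer N1-N8 distance at the transition state.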